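`FC(F)(F)OC[C@:1]1([F:2])[N:3]=[N:8]1`

Look at C1-N3 and C1-N8 in this step, `FC(F)(F)OC[C@:1]1([F:2])[N:3]=[N:8]1>>FC(F)(F)OC[C:1][F:2].[N:3]#[N:8]`: those are the two bonds that have to break, and the drawing shows no new bond forming to another atom. The step drawn here, read from left to right, is a loss of dinitrogen from a diazirine to a carbene.

Now read the drawing slowly with me. What does the reactant hold? It holds a three-membered ring. The atoms of that ring are C1, N3 and N8, and N3-N8 is drawn double. What sits on the carbon? C1 carries F2 and a methylene group, and that methylene leads through an oxygen to the trifluoromethyl group. Both substituents stay on C1 in `F[C]COC(F)(F)F`, and the two nitrogens leave as `[N:3]#[N:8]`, where N3-N8 is drawn triple.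

So what is open for you? How long are C1-N3 and C1-N8 at the saddle point? How far has each bond come there? What happens to the charge on C1? How high is the climb, and where does the step end?

Start from the ring. The optimised reactant has C1-N3 measuring 1.44 Å at the reactant end of the path and C1-N8 measuring 1.44 Å. Now move to the transition state, and the structure there has 2.01 Å for C1-N3 and 1.72 Å for C1-N8 at the transition state.

How far has each bond come? For that you need a scale, and the charges are IAO charges and the bond orders are of Wiberg's kind, in the IAO basis, at B3LYP-D3(BJ)/def2-SVP. On that scale, the bond order of C1-N3 at the transition state, 0.52, is smaller than that of C1-N8, 0.66. Expressed as progress, C1-N3 has made 46% of its change in bond order at the transition state, and C1-N8 has made 32% of its change in bond order. On average the two breaking bonds stand at 39% of their change in bond order, and the saddle point is early.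

What about the bonds that stay in place? The same structure has a bond order of 2.38 for N3-N8 at the transition state and a bond order of 1.05 for F2-C1.

And the carbon itself, what charge does it carry? The reactant shows a charge of 0.43 e on C1 at the reactant end of the path, set beside a charge of 0.23 e on C1 at the transition state.

Does anything lie between the two ends of the path? The path has a single stage.

Now for the energy. Energies are given in electronic energy at ωB97M-V/def2-TZVP//B3LYP-D3(BJ)/def2-SVP in the gas phase and a barrier is counted from the minimum at the reactant end of the path, unless something else is named. How high is the climb, then? The calculation gives a 33.7 kcal/mol barrier at ωB97M-V/def2-TZVP//B3LYP-D3(BJ)/def2-SVP in the gas phase, in electronic energy, above the minimum at the reactant end of the path. And where does the step end, once the carbene and the dinitrogen stand apart? The step closes with a reaction energy of 4.1 kcal/mol at ωB97M-V/def2-TZVP//B3LYP-D3(BJ)/def2-SVP in the gas phase, in electronic energy, between the minima at the two ends of the path.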